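We begin at the reactant end of the path, with the molecule drawn on the left of this reaction: `CC(C)(C)[C:7](=[O:6])[N-:1][N+:2]#[C:5]C(F)F>>CC(C)(C)[c:7]1[o:6][c:5](C(F)F)[n:2][n:1]1`. The step drawn here, read from left to right, is a ring closure of an N-acyl nitrile imine to a 1,3,4-oxadiazole.

Let us read the left side atom by atom. C7 carries the tert-butyl group and is double-bonded to O6. C7 is also joined to N1, which bears the negative charge. N1 is bonded to N2, which bears the positive charge, and N2 is tied to C5 by a triple bond. C5 carries the difluoromethyl group. That gives us an open chain of five atoms: O6, C7, N1, N2, C5. O6 and C5 stand at the two ends of that chain, with no bond between them.

Now the right side of the board. It holds a five-membered ring. Its atoms are the same five, and the two formal charges are gone. One new bond appears in the drawing: C5-O6 forms. C7-O6 drops to a single bond, and N1-C7 rises to a double bond. C5-N2, a triple bond on the left, is drawn as a double bond in the ring.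

Let us fix what our numbers mean. Unless something else is named, an energy here is an electronic energy at B3LYP-D3(BJ)/def2-SVP in the gas phase and a barrier is counted from the minimum at the reactant end of the path. Bond orders are Wiberg bond orders in the IAO basis.

What separates C5 from O6 at our opening point on the path? The point at 2% of the stretch of the path in which the bonds change has an electronic energy at B3LYP-D3(BJ)/def2-SVP in the gas phase of 6.6 kcal/mol above the minimum at the reactant end of the path, with 2.53 Å for C5-O6 (bond order 0.11).

Where does the transition state lie? The transition state comes at 25% of the stretch of the path in which the bonds change.

How high is it? The calculation gives a 7.7 kcal/mol barrier at B3LYP-D3(BJ)/def2-SVP in the gas phase, in electronic energy, above the minimum at the reactant end of the path. Beside it stands a 5.4 kcal/mol barrier at ωB97M-V/def2-TZVP//B3LYP-D3(BJ)/def2-SVP in the gas phase, in electronic energy, above the minimum at the reactant end of the path.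

Is this transition state early or late? Early or late is judged here by the bond order: the forming bond has come 16% of its way at the transition state (early under 40%, late over 60%), which makes it early; the place on the way, in per cent of the stretch, is a second measure.

The path runs in one stage.

At which place in the stretch has the new bond between C5 and O6 made half of its change? C5-O6 has made half of its change by 60% of the stretch of the path in which the bonds change.

What do we find for C5 and O6 further on? The point at 73% of the stretch of the path in which the bonds change has an electronic energy at B3LYP-D3(BJ)/def2-SVP in the gas phase of 4.8 kcal/mol below the minimum at the reactant end of the path, with 1.74 Å for C5-O6 (bond order 0.74).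

At 73% of that stretch the path is not yet at its end: the energy there lies 29.4 kcal/mol above the minimum at the product end of the path. The step as a whole comes out with a reaction energy of -34.2 kcal/mol at B3LYP-D3(BJ)/def2-SVP in the gas phase, in electronic energy, between the minima at the two ends of the path. With the geometries unchanged, a better level, ωB97M-V/def2-TZVP, gives this step a reaction energy of -45.0 kcal/mol.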